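The silicon atom has to trade one bond for another in `CC(C)[C:3](=[O:7])[N:5](C)[SiH:1](C)C>>CC(C)/[C:3]([O:7][SiH:1](C)C)=[N:5]\C`. Si1-O7 forms. Si1-N5 breaks. In the same step, C3-O7 drops to a single bond and N5-C3 rises to a double bond. Read from the structures, the silicon atom Si1 starts on the nitrogen N5, which also bears a methyl group, and ends on the oxygen O7. C3 carries the isopropyl group on both sides, and Si1 keeps its hydrogen and its two methyl groups.

As drawn, from left to right, this step is a 1,3-shift of a silyl group from nitrogen to oxygen.

The saddle point and the minima on both sides were optimised at B3LYP-D3(BJ)/def2-SVP, and every other level in this discussion is a single point on those geometries. Two questions are open. How high is the barrier to this silyl shift at each level? And how far does the number differ from one level to the next? The case covers this one saddle point and its minima, and nothing in it says which level is right.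

The level is B3LYP-D3(BJ)/def2-SVP in the gas phase and the energies are given in electronic energy, unless something else is named; a barrier is counted from the reactant at its lowest located minimum. For the step in hand, the calculation gives a 14.9 kcal/mol barrier in electronic energy above the reactant at its lowest located minimum at B3LYP-D3(BJ)/def2-SVP in the gas phase. The first single point assigns the same step a 13.7 kcal/mol barrier in electronic energy above the reactant at its lowest located minimum at B3LYP-D3(BJ)/6-31G(d)//B3LYP-D3(BJ)/def2-SVP in the gas phase. The second single point returns a 16.6 kcal/mol barrier in electronic energy above the reactant at its lowest located minimum at M06-2X/6-311+G(d,p)//B3LYP-D3(BJ)/def2-SVP in the gas phase. The third comes out with a 14.6 kcal/mol barrier in electronic energy above the reactant at its lowest located minimum at M06-2X/def2-TZVP//B3LYP-D3(BJ)/def2-SVP in the gas phase. The remaining single point yields a 13.0 kcal/mol barrier in electronic energy above the reactant at its lowest located minimum at ωB97M-V/def2-TZVP//B3LYP-D3(BJ)/def2-SVP in the gas phase.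

What, then, separates the two sides of the step? Turning from the saddle point to the product, the calculation assigns a 3.7 kcal/mol reaction energy in electronic energy between the separate, relaxed molecules of the two sides at B3LYP-D3(BJ)/def2-SVP in the gas phase. The first single point on those geometries returns a 2.6 kcal/mol reaction energy in electronic energy between the separate, relaxed molecules of the two sides at B3LYP-D3(BJ)/6-31G(d)//B3LYP-D3(BJ)/def2-SVP in the gas phase. The second yields a 4.4 kcal/mol reaction energy in electronic energy between the separate, relaxed molecules of the two sides at M06-2X/6-311+G(d,p)//B3LYP-D3(BJ)/def2-SVP in the gas phase. The third comes out with a 2.1 kcal/mol reaction energy in electronic energy between the separate, relaxed molecules of the two sides at M06-2X/def2-TZVP//B3LYP-D3(BJ)/def2-SVP in the gas phase. The remaining one gives a 2.6 kcal/mol reaction energy in electronic energy between the separate, relaxed molecules of the two sides at ωB97M-V/def2-TZVP//B3LYP-D3(BJ)/def2-SVP in the gas phase.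

That leaves the barrier once more, each single point now set against the geometry's own level, in the same order as before. For the first single point, in electronic energy in the gas phase, the change from B3LYP-D3(BJ)/def2-SVP to B3LYP-D3(BJ)/6-31G(d)//B3LYP-D3(BJ)/def2-SVP lowers the barrier, counted from the reactant at its lowest located minimum, by 1.1 kcal/mol. For the second, in electronic energy in the gas phase, the change from B3LYP-D3(BJ)/def2-SVP to M06-2X/6-311+G(d,p)//B3LYP-D3(BJ)/def2-SVP raises the barrier, counted from the reactant at its lowest located minimum, by 1.7 kcal/mol. For the third, in electronic energy in the gas phase, the change from B3LYP-D3(BJ)/def2-SVP to M06-2X/def2-TZVP//B3LYP-D3(BJ)/def2-SVP moves the barrier, counted from the reactant at its lowest located minimum, by 0.3 kcal/mol, which counts as about the same. For the remaining one, in electronic energy in the gas phase, the change from B3LYP-D3(BJ)/def2-SVP to ωB97M-V/def2-TZVP//B3LYP-D3(BJ)/def2-SVP lowers the barrier, counted from the reactant at its lowest located minimum, by 1.8 kcal/mol.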